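`CC[C:5]#[N+:8][O-:7].COB(OC)[C:1]#[CH:9]>>CC[c:5]1[n:8][o:7][c:1](B(OC)OC)[cH:9]1`

`CC[C:5]#[N+:8][O-:7].COC[C:1]#[CH:9]>>CC[c:5]1[n:8][o:7][c:1](COC)[cH:9]1`

The pair shown is made of two reactions of a single class: each time, from left to right as drawn, a 1,3-dipolar cycloaddition of a nitrile oxide to an alkyne.

In the dimethoxyboryl member and the methoxymethyl member alike, the nitrile oxide stands on the left-hand side: an ethyl group on C5, C5 triply bonded to N8, and N8 bonded to O7, with a formal positive charge on N8 and a formal negative charge on O7. Beside it stands a terminal alkyne, with C1 triply bonded to C9 and a hydrogen on C9. The right-hand side of each reaction is one molecule, with a five-membered ring running C5, N8, O7, C1, C9. The ring has two bonds that the left-hand side lacks, C5-C9 and O7-C1. Gone are the formal charges and the triple bonds C5-N8 and C9-C1; each of these atom pairs stays joined by a ring bond. The one group that is changed stands on C1 on both sides of each reaction, directly on an atom whose bonds change. In the dimethoxyboryl member, C1 carries a boron atom with two methoxy groups. In the methoxymethyl member, C1 carries a methylene carbon with one methoxy group.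

Gas phase and electronic energy are common to the four reaction energies; which member has the lower, that is the more negative, reaction energy is said only for differences above 1.0 kcal/mol; either member's reaction energy is a difference between the separate, relaxed molecules of the two sides: right-hand side less left-hand side; the structures of reactants and products were optimised once, at B3LYP-D3(BJ)/def2-SVP, and both levels use them.

The dimethoxyboryl member's reaction energy at M06-2X/def2-TZVP amounts to -75.9 kcal/mol, the methoxymethyl member's to -80.5 kcal/mol: a difference of 4.6 kcal/mol, and the methoxymethyl member lies lower.

The dimethoxyboryl member has a reaction energy of -79.9 kcal/mol at ωB97M-V/def2-TZVP, the methoxymethyl member one of -85.4 kcal/mol; the two differ by 5.5 kcal/mol, with the methoxymethyl member the lower.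

Run the methoxymethyl member's reaction forwards and the dimethoxyboryl member's backwards, on paper: the energy of that exchange is the methoxymethyl member's reaction energy less the dimethoxyboryl member's.

Putting ωB97M-V/def2-TZVP in place of M06-2X/def2-TZVP shifts the dimethoxyboryl member's reaction energy by -4.0 kcal/mol and the methoxymethyl member's by -4.9 kcal/mol; the difference was -4.6 kcal/mol and becomes -5.5 kcal/mol: a change of 0.9 kcal/mol.

Within the class (245 counted pairs from 172 reactions), 0.2 kcal/mol is the median size of a difference's change, 4.9 kcal/mol that of a reaction energy's shift; in eight pairs out of ten the change is 0.6 kcal/mol or less; a lower member can be named at M06-2X/def2-TZVP in 154 pairs: at ωB97M-V/def2-TZVP the same member is lower in 141, the other in none, and the call is too close in 13; this pair was itself counted for the class.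

On a further pair from this class, carry the difference at M06-2X/def2-TZVP over unchanged; eight times out of ten the difference at ωB97M-V/def2-TZVP lies within 0.6 kcal/mol of that; the ranking is kept in 141 of 154 ranked pairs; a difference changes by 0.2 kcal/mol in the median, a reaction energy on its own shifts by 4.9 kcal/mol: at least twice as much; the accuracy of either level is not what these counts test.

Carried over unchanged, this pair's difference would be off by 0.9 kcal/mol, outside the 0.6 kcal/mol allowed; at M06-2X/def2-TZVP as at ωB97M-V/def2-TZVP, the lower reaction energy belongs to the methoxymethyl member.

How often such an estimate holds was counted on some computed cases of the class; for further cases it may hold less often.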